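When you quote the barrier of this step, which number do you mean, since several seem to fit?

Let us begin with the drawing: `CCO/[CH:5]=[CH:6]/[CH:2]=[CH:1]/CCC[CH:9]=[CH2:4]>>CCO[C@@H:5]1[CH2:4][C@@H:9]2CCC[C@@H:1]2[CH:2]=[CH:6]1`. On the left, C5 carries an ethoxy group and is double-bonded to C6. C6 is joined to C2, and C2 is double-bonded to C1. From C1 a chain of three methylene carbons runs to C9, and C9 is double-bonded to the terminal methylene carbon C4. As drawn, from left to right, this step is an intramolecular Diels-Alder reaction. Two bonds form, C1-C9 and C5-C4. C2-C6 rises to a double bond, and C1-C2, C6-C5 and C9-C4 each drop to a single bond. The product is drawn with a six-membered ring fused to a five-membered ring.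

The forecaster reasoned that the ethoxy group would enrich the diene while the plain terminal alkene would offer no activation to pull the barrier down. It reasoned that the barrier would be set mainly by the loss of two pi bonds. The forecaster expected the short tether to add a cost in folding the chain, and the extended reactant would have to climb into a folded form. The forecaster expected the trade of two pi bonds for two sigma bonds to run strongly downhill. It thought the new five-membered ring, eclipsing in the bicycle and the lost conjugation would take some of that back.

Energies are given in electronic energy at ωB97M-V/def2-TZVP//B3LYP-D3(BJ)/def2-SVP in the gas phase and a barrier is counted from the reactant at its lowest located minimum, unless something else is named. Counted that way, the step has a barrier of 29.7 kcal/mol at ωB97M-V/def2-TZVP//B3LYP-D3(BJ)/def2-SVP in the gas phase, in electronic energy, above the reactant at its lowest located minimum. On the height of that climb, the blind forecast of 28.0 kcal/mol for the barrier in electronic energy above the reactant at its lowest located minimum at ωB97M-V/def2-TZVP//B3LYP-D3(BJ)/def2-SVP in the gas phase lies 1.7 kcal/mol under the calculated value and counts as a hit.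

Now let us go through the kinds of energy one at a time. Zero-point energy comes next, with a barrier of 30.6 kcal/mol at ωB97M-V/def2-TZVP//B3LYP-D3(BJ)/def2-SVP in the gas phase, in electronic energy with zero-point energy, above the reactant at its lowest located minimum. Enthalpy then gives a barrier of 29.1 kcal/mol at ωB97M-V/def2-TZVP//B3LYP-D3(BJ)/def2-SVP in the gas phase, in enthalpy, above the reactant at its lowest located minimum. At B3LYP-D3(BJ)/def2-SVP in the gas phase, enthalpy in place of electronic energy moves the barrier, counted from the reactant at its lowest located minimum, by 0.6 kcal/mol: the two values count as about the same.

The free energy of activation is the Gibbs free energy of the saddle point minus that of the reactant, with enthalpy and entropy terms both included. Free energy brings a barrier of 34.1 kcal/mol at ωB97M-V/def2-TZVP//B3LYP-D3(BJ)/def2-SVP in the gas phase, in free energy (harmonic, 1 atm), above the reactant at its lowest located minimum. At B3LYP-D3(BJ)/def2-SVP in the gas phase, free energy (harmonic, 1 atm) in place of electronic energy raises the barrier, counted from the reactant at its lowest located minimum, by 4.4 kcal/mol. Treating the low modes after Grimme yields a barrier of 33.0 kcal/mol at ωB97M-V/def2-TZVP//B3LYP-D3(BJ)/def2-SVP in the gas phase, in free energy (low modes after Grimme, 1 atm), above the reactant at its lowest located minimum. The other standard state brings a barrier of 34.1 kcal/mol at ωB97M-V/def2-TZVP//B3LYP-D3(BJ)/def2-SVP in the gas phase, in free energy (harmonic, 1 M), above the reactant at its lowest located minimum. With the low modes treated after Grimme, that standard state brings a barrier of 33.0 kcal/mol at ωB97M-V/def2-TZVP//B3LYP-D3(BJ)/def2-SVP in the gas phase, in free energy (low modes after Grimme, 1 M), above the reactant at its lowest located minimum.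

Finally, consider where the step leads, which is the product `CCO[C@H]1C=C[C@H]2CCC[C@H]2C1`. The step has a reaction energy of -37.3 kcal/mol at ωB97M-V/def2-TZVP//B3LYP-D3(BJ)/def2-SVP in the gas phase, in electronic energy, between the minima at the two ends of the path. The calculation also gives a reaction energy of -32.4 kcal/mol at B3LYP-D3(BJ)/def2-SVP in the gas phase, in electronic energy, between the minima at the two ends of the path. The step shows a reaction energy of -33.3 kcal/mol at ωB97M-V/def2-TZVP//B3LYP-D3(BJ)/def2-SVP in the gas phase, in electronic energy, between the reactant and the product, each at its lowest located minimum. The blind forecast of -33.0 kcal/mol for the reaction energy in electronic energy between the reactant and the product, each at its lowest located minimum at ωB97M-V/def2-TZVP//B3LYP-D3(BJ)/def2-SVP in the gas phase lies 0.3 kcal/mol over the calculated value and counts as a hit.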